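As drawn, the reactant `C=[C:2]1[N:8]=[C:9](N)[NH:1][CH2:7]1` is a five-membered ring. C2 carries an exocyclic methylene group and is bonded within the ring to N8 on one side and to the methylene carbon C7 on the other. C7 is joined to N1, which bears a hydrogen. N1 and N8 both sit on C9, and C9 carries an amino group outside the ring. The product `C=[C-:2]/[N:8]=[C:9](/N)[NH+:1]=[CH2:7]` is an open chain. C7-C2 breaks, and no bond is made in exchange. In the drawing of the product, C2 bears a formal negative charge and N1 a formal positive one, and C7-N1 rises to a double bond. The whole step is `C=[C:2]1[N:8]=[C:9](N)[NH:1][CH2:7]1>>C=[C-:2]/[N:8]=[C:9](/N)[NH+:1]=[CH2:7]`.

From these structures alone, the forecaster reasoned that the electron pair of the cleaved bond would stay on C2 while the lone pair of N1 would build the new double bond to C7. It reasoned that a negative charge on an alkene carbon without a stabilising substituent should be costly, and that N8 would give it no help, though this last premise is probably mistaken, since the electronegative N8 should stabilise the charge inductively. The forecaster thought that opposite charges set apart along a short chain, with no surrounding medium, should place the open chain well above the ring. The forecaster argued that an ordinary carbon-carbon single bond, cut without push or pull from a neighbouring group, would demand a large share of its own bond energy, but it was mistaken to treat C7-C2 as such a bond, since the lone pair of N1 does supply a push. On the position of the saddle point, the forecaster inferred from the expected endothermic course that it should resemble the open chain. The forecaster pictured the motion as a single bond stretch coupled to a flattening at N1, so that no hidden second event would be expected.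

Two conventions are needed for following the path: the level is B3LYP-D3(BJ)/def2-SVP in the gas phase and the energies are given in electronic energy, unless something else is named; a barrier is counted from the minimum at the reactant end of the path, and by bond order is meant the Wiberg bond order in the IAO basis.

The quantity to watch from the reactant end is the separation of the two ring carbons. 23% into the stretch of the path in which the bonds change, the electronic energy at B3LYP-D3(BJ)/def2-SVP in the gas phase stands at 30.4 kcal/mol above the minimum at the reactant end of the path; C7-C2 is 1.96 Å long (bond order 0.82). What remains to be asked is where these two atoms stand at the product end of the stretch. 98% into that stretch the energy stands at 63.8 kcal/mol; C7-C2 is 2.80 Å long (bond order 0.21).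

Between these two points lies the saddle point, and the transition state lies at 82% of the stretch of the path in which the bonds change. Regarding its position, the blind forecast that the transition state would be late holds: judged by how far the bond changes have come, the transition state is late. The forecast that the path would run in one stage holds: the path has a single stage.

The top of the path corresponds to a barrier in electronic energy above the minimum at the reactant end of the path at B3LYP-D3(BJ)/def2-SVP in the gas phase that comes to 65.1 kcal/mol. A single-point treatment on the same geometries yields a barrier in electronic energy above the minimum at the reactant end of the path at ωB97M-V/def2-TZVP//B3LYP-D3(BJ)/def2-SVP in the gas phase that comes to 74.5 kcal/mol. As to the height of the climb, the blind forecast of 50.0 kcal/mol for the barrier in electronic energy above the minimum at the reactant end of the path at B3LYP-D3(BJ)/def2-SVP in the gas phase was 15.1 kcal/mol too low.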